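Notes to self on the hydroperoxy shift. What the forecaster could see: the two drawn structures, the list of bonds that change, the method and the medium. What it could not see: any length, any energy, any bond order from the calculation itself.

The reactant is `C/C=C\C(N)OO` and the product is `CC(/C=C/N)OO`; with labels the whole step is `C/[CH:6]=[CH:3]\[CH:7](N)[O:5]O>>C[CH:6]([O:5]O)/[CH:3]=[CH:7]/N`. Reading the drawing: C7 carries the amino group and the hydroperoxy group, which is attached through O5. C3 sits between C7 and C6, and C6 carries the methyl group. In the product O5 is attached to C6, and the double bond is drawn between C3 and C7, next to the nitrogen. The bond C6-O5 forms. The bond C7-O5 breaks. The bond C3-C6 drops to a single bond. The bond C7-C3 rises to a double bond. The reacting atoms are the three carbons and O5, a ring of four atoms at the saddle point.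

Now the forecast, kept short. The forecaster pictured O5 bridging the two end carbons while the double bond moves over. It reasoned that a shift through such a four-centre arrangement should be costly in itself. The forecaster argued that the nitrogen lone pair would push electron density toward C7 as the old bond to oxygen stretches. The forecaster pictured a polarised saddle point, with a partly positive carbon fragment and a partly negative hydroperoxide over it. The methyl group on C6 was expected to help a little with positive charge at the other end. The forecaster concluded that this help should bring the barrier below that of an unassisted shift, while charge separation and the tight ring would keep it from being small. For the geometry, the forecaster expected both partial bonds to oxygen to be stretched. It reasoned that the forming bond should be the longer of the two, since the nitrogen-assisted loosening of the old bond would run ahead of the making of the new one. On the position of the saddle point, the forecaster thought that the product's conjugation of nitrogen with the new double bond would leave the step close to thermoneutral, so the saddle point should sit in the middle of the path.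

Then the calculation, starting with the geometry. For reference, the optimised minima have C7-O5 at 1.45 Å at the reactant end of the path and C6-O5 at 1.44 Å at the product end of the path. At the saddle point the new contact is C6-O5 at 2.23 Å at the transition state. On that distance, the forecast of 2.10 Å for C6-O5 was 0.13 Å too short, which counts as a hit. The old bond to oxygen comes out as C7-O5 at 2.27 Å. The forecast of 2.00 Å for C7-O5 was 0.27 Å too short. Side by side, C7-O5 at the transition state, 2.27 Å, is longer than C6-O5, 2.23 Å.

How far have the bonds come? A convention I need for this part: by bond order is meant the Wiberg bond order in the IAO basis, by charge the IAO charge, at B3LYP-D3(BJ)/def2-SVP. The optimised saddle point has C6-O5 with a bond order of 0.31 at the transition state and C7-O5 with a bond order of 0.27. Put as progress, C6-O5 stands at 32% of its change in bond order, and C7-O5 stands at 70% of its change in bond order. For the pair, on average the two forming and breaking bonds stand at 51% of their change in bond order. Where the saddle point lies on the path: the blind forecast that the transition state would be central holds: this is a central transition state. The carbon skeleton at the same point shows C3-C6 with a bond order of 1.52 at the transition state and C7-C3 with a bond order of 1.33. As for the course of the path, along the path the bonds change in one stage, and along the path C7-O5 changes before C6-O5.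

Last, the energies. Convention to remember when I reread this: barriers are counted from the minimum at the reactant end of the path; unless something else is named they are given in electronic energy, in the gas phase, at M06-2X/def2-TZVP//B3LYP-D3(BJ)/def2-SVP. The two minima are linked by a reaction energy in electronic energy between the minima at the two ends of the path at M06-2X/def2-TZVP//B3LYP-D3(BJ)/def2-SVP in the gas phase that comes to -0.2 kcal/mol. The climb to the four-atom ring is a 52.2 kcal/mol barrier in electronic energy above the minimum at the reactant end of the path at M06-2X/def2-TZVP//B3LYP-D3(BJ)/def2-SVP in the gas phase. Regarding that height, the blind forecast of 32.0 kcal/mol for the barrier in electronic energy above the minimum at the reactant end of the path at M06-2X/def2-TZVP//B3LYP-D3(BJ)/def2-SVP in the gas phase was 20.2 kcal/mol too low.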